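`[CH:3]#[N+:2][CH2-:5].CC(=O)N[C:6](C)=[CH2:8]`

Look first at what stays the same. In both reactions you have the same small molecule, `[CH:3]#[N+:2][CH2-:5]`, with C3 triply bound to N2 and the methylene end C5 on that same nitrogen. Its partner in both cases is an alkene with a methyl group on C6 and a methylene end, C8. Two bonds form, C3-C8 and C5-C6, while C8-C6 drops to a single bond and C3-N2 drops to a double bond. A five-membered ring closes, made of C3, N2, C5, C6 and C8.

So what is changed? One group on C6: the acetamido member starts from `[CH2:8]=[C:6](C)NC(C)=O`, the formyl member from `[CH2:8]=[C:6](C)C=O`. Where does that group sit? Directly on a reacting atom: C6 is where C5-C6 forms. That gives you three questions. How high is the barrier in each member? How far has each new bond come at the transition state? How evenly do the two new bonds form?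

Take the barrier. For the energies, the level is ωB97M-V/def2-TZVP//B3LYP-D3(BJ)/def2-SVP in the gas phase and the energies are given in electronic energy, unless something else is named; a barrier is counted from the separated molecules. The calculation finds that from the formyl member to the acetamido member the barrier in electronic energy above the separated molecules at ωB97M-V/def2-TZVP//B3LYP-D3(BJ)/def2-SVP in the gas phase goes up by 6.8 kcal/mol, from 2.7 kcal/mol to 9.5 kcal/mol.

Now you look at each transition state. How do you read a bond's progress there? Bond orders are Wiberg bond orders in the IAO basis, at B3LYP-D3(BJ)/def2-SVP. Start with C5-C6, the new bond on the atom that carries the group. How far has it come? The share of its change in bond order that C5-C6 has made at the transition state of the acetamido member, 25%, is larger than that at the transition state of the formyl member, 14%. Then the other new bond, C3-C8, at the methylene end: the share of its change in bond order that C3-C8 has made at the transition state of the formyl member, 27%, and that at the transition state of the acetamido member, 28%, are about the same. Within the acetamido member, C3-C8 and C5-C6 are about equally far along at the transition state of the acetamido member. What about the two new bonds as a pair? On average the two forming bonds stand at 26% of their change in bond order at the transition state of the acetamido member, and on average the two forming bonds stand at 21% of their change in bond order at the transition state of the formyl member. Where on the path do you stand? The transition state is early in both members. How evenly do the bonds change? The synchronicity at the transition state of the acetamido member, 0.93, is larger than that at the transition state of the formyl member, 0.70.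

Where does the step end? In the calculation, the reaction energy in electronic energy between the separate, relaxed molecules of the two sides at ωB97M-V/def2-TZVP//B3LYP-D3(BJ)/def2-SVP in the gas phase for the formyl member, -72.7 kcal/mol, is higher than that for the acetamido member, -75.0 kcal/mol. Back at the barriers, the barrier in electronic energy above the separated molecules at B3LYP-D3(BJ)/def2-SVP in the gas phase for the acetamido member, 7.0 kcal/mol, is higher than that for the formyl member, -0.7 kcal/mol.

Does the share of its change in bond order that C5-C6 has made go along with the barrier in this pair? In this pair the lower barrier in electronic energy above the separated molecules at ωB97M-V/def2-TZVP//B3LYP-D3(BJ)/def2-SVP in the gas phase goes with the smaller share of its change in bond order that C5-C6 has made at the transition state.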